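Here is our step on the board: `C[S@+:5]([CH2:9][CH:2]=[CH2:7])[CH-:6]c1ccco1>>C[S:5][C@@H:6](c1ccco1)[CH2:7][CH:2]=[CH2:9]`. Let us read the groups first. S5 carries a formal positive charge and three carbons: a methyl group, the allylic methylene C9 and C6. C6 bears the formal negative charge, one hydrogen and a furan ring. C9 is joined to C2, and C2 is double-bonded to the terminal carbon C7. On the right we have a neutral sulfide, with S5 on C6 and a new bond from C6 to C7. So C7-C6 forms and C9-S5 breaks. C2-C9 rises to a double bond, and C7-C2 drops to a single bond.

The step drawn here, read from left to right, is a [2,3]-sigmatropic rearrangement of an allylic sulfonium or ammonium ylide.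

What did a forecast from these structures alone say? The forecaster reasoned that the furan ring would spread the negative charge on C6 and steady the reactant. It expected that to raise the barrier somewhat against an unstabilized ylide. It judged that the unsubstituted allyl ends would add no penalty at C7. The forecaster assumed that an intramolecular step through a small ring should carry a low entropic and geometric cost. The forecaster reasoned that neutralizing the separated charges should drive the step strongly downhill. It expected the furan to moderate the energy released.

Now we need a common footing. Energies are given in electronic energy at ωB97M-V/def2-TZVP//B3LYP-D3(BJ)/def2-SVP in the gas phase, unless something else is named, and a barrier is counted from the reactant at its lowest located minimum. For our saddle point the calculation finds a barrier of 12.5 kcal/mol in electronic energy above the reactant at its lowest located minimum at ωB97M-V/def2-TZVP//B3LYP-D3(BJ)/def2-SVP in the gas phase. The blind forecast of 15.0 kcal/mol for the barrier in electronic energy above the reactant at its lowest located minimum at ωB97M-V/def2-TZVP//B3LYP-D3(BJ)/def2-SVP in the gas phase was 2.5 kcal/mol too high.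

Let us walk through the kinds of energy. With the zero-point term in, we have a barrier of 11.9 kcal/mol in electronic energy with zero-point energy above the reactant at its lowest located minimum at ωB97M-V/def2-TZVP//B3LYP-D3(BJ)/def2-SVP in the gas phase. The enthalpy of activation is the enthalpy of the saddle point minus that of the reactant. Here that comes to a barrier of 11.5 kcal/mol in enthalpy above the reactant at its lowest located minimum at ωB97M-V/def2-TZVP//B3LYP-D3(BJ)/def2-SVP in the gas phase. Next on the board we write a barrier of 12.4 kcal/mol in free energy (harmonic, 1 atm) above the reactant at its lowest located minimum at ωB97M-V/def2-TZVP//B3LYP-D3(BJ)/def2-SVP in the gas phase. Changing the standard state gives a barrier of 12.4 kcal/mol in free energy (harmonic, 1 M) above the reactant at its lowest located minimum at ωB97M-V/def2-TZVP//B3LYP-D3(BJ)/def2-SVP in the gas phase. For the low modes we note a barrier of 12.3 kcal/mol in free energy (low modes after Grimme, 1 atm) above the reactant at its lowest located minimum at ωB97M-V/def2-TZVP//B3LYP-D3(BJ)/def2-SVP in the gas phase. With both changes in place we reach a barrier of 12.3 kcal/mol in free energy (low modes after Grimme, 1 M) above the reactant at its lowest located minimum at ωB97M-V/def2-TZVP//B3LYP-D3(BJ)/def2-SVP in the gas phase.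

Now we hold the structures and change the method. Keeping the structures of the saddle point and of the minima on both sides as B3LYP-D3(BJ)/def2-SVP gave them, the barrier in electronic energy above the reactant at its lowest located minimum in the gas phase is 3.7 kcal/mol at B3LYP-D3(BJ)/def2-SVP, 8.8 kcal/mol at M06-2X/6-311+G(d,p), 9.5 kcal/mol at ωB97X-D/def2-SVP, 12.0 kcal/mol at ωB97X-D/def2-TZVP and 12.5 kcal/mol at ωB97M-V/def2-TZVP. Taken one at a time, going from B3LYP-D3(BJ)/def2-SVP to M06-2X/6-311+G(d,p)//B3LYP-D3(BJ)/def2-SVP, in electronic energy in the gas phase, raises the barrier, counted from the reactant at its lowest located minimum, by 5.1 kcal/mol. Likewise, going from B3LYP-D3(BJ)/def2-SVP to ωB97X-D/def2-SVP//B3LYP-D3(BJ)/def2-SVP, in electronic energy in the gas phase, raises the barrier, counted from the reactant at its lowest located minimum, by 5.8 kcal/mol. And going from B3LYP-D3(BJ)/def2-SVP to ωB97X-D/def2-TZVP//B3LYP-D3(BJ)/def2-SVP, in electronic energy in the gas phase, raises the barrier, counted from the reactant at its lowest located minimum, by 8.3 kcal/mol.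

Continuum media go on the board next. To begin, going from the gas phase to a conductor-like polarizable continuum model of acetonitrile at B3LYP-D3(BJ)/def2-SVP, in electronic energy, raises the barrier, counted from the reactant at its lowest located minimum, by 1.2 kcal/mol. Then going from the gas phase to the SMD (solvation model based on density) continuum model of acetonitrile at B3LYP-D3(BJ)/def2-SVP, in electronic energy, raises the barrier, counted from the reactant at its lowest located minimum, by 1.1 kcal/mol. Alongside these, going from the gas phase to a conductor-like polarizable continuum model of toluene at B3LYP-D3(BJ)/def2-SVP, in electronic energy, moves the barrier, counted from the reactant at its lowest located minimum, by 0.6 kcal/mol, which counts as about the same. Our last entry here is that going from the gas phase to the SMD (solvation model based on density) continuum model of toluene at B3LYP-D3(BJ)/def2-SVP, in electronic energy, moves the barrier, counted from the reactant at its lowest located minimum, by 0.2 kcal/mol, which counts as about the same.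

Where does the step lead? The path closes with a reaction energy of -44.9 kcal/mol in electronic energy between the minima at the two ends of the path at ωB97M-V/def2-TZVP//B3LYP-D3(BJ)/def2-SVP in the gas phase. Its ends also give a reaction energy of -45.2 kcal/mol in electronic energy between the minima at the two ends of the path at B3LYP-D3(BJ)/def2-SVP in the gas phase. The separate molecules give a reaction energy of -44.9 kcal/mol in electronic energy between the separate, relaxed molecules of the two sides at ωB97M-V/def2-TZVP//B3LYP-D3(BJ)/def2-SVP in the gas phase. As for where the step lands, the blind forecast of -45.0 kcal/mol for the reaction energy in electronic energy between the separate, relaxed molecules of the two sides at ωB97M-V/def2-TZVP//B3LYP-D3(BJ)/def2-SVP in the gas phase was 0.1 kcal/mol too low, which counts as a hit.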